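The 1,3-dioxolan-2-yl member: `CO[C:6]1=[N:7][C@H:3](C2OCCO2)[CH2:4]1>>CO[C:6](/[N:7]=[CH:3]/C1OCCO1)=[CH2:4]`

The (trimethylsilyl)methyl member: `CO[C:6]1=[N:7][C@@H:3](C[Si](C)(C)C)[CH2:4]1>>CO[C:6](/[N:7]=[CH:3]/C[Si](C)(C)C)=[CH2:4]`

The two reactions drawn here belong to one class: read from left to right, each is a four-electron ring opening of a 1-azetine.

The single change between the two structures is the group on C3: the 1,3-dioxolan-2-yl member carries a five-membered ring with two oxygens, joined to C3 through the carbon between those oxygens, and the (trimethylsilyl)methyl member carries a methylene carbon bearing the silicon with its three methyl groups. Everything else is shared. Each reactant is a four-membered ring of C3, C4, C6 and N7, with a double bond between C6 and N7, a methoxy group on C6, a methylene at C4, and a hydrogen beside the varied group on C3. The reaction is the same in both members. C4-C3 breaks, which opens the ring. C4-C6 rises to a double bond. N7-C3 rises to a double bond. C6-N7 drops to a single bond. The varied group sits directly on an atom of the breaking bond: C3 loses its bond to C4 and keeps the group. Each product is an open chain running C4, C6, N7, C3, with a terminal methylene at C4, the methoxy group on C6, N7 between C6 and C3, and one hydrogen plus the varied group on C3.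

A gap is called only where it is larger than 1.0 kcal/mol; the zero of both barriers is the reactant at its lowest located minimum; each structure is the one optimised in the gas phase, with the solvent model added by a single-point calculation; the barriers are given in electronic energy, all of them at B3LYP-D3(BJ)/def2-SVP.

The 1,3-dioxolan-2-yl member's barrier stands at 38.1 kcal/mol and the (trimethylsilyl)methyl member's at 30.9 kcal/mol in the gas phase; the (trimethylsilyl)methyl member's is the lower by 7.2 kcal/mol.

In a conductor-like polarizable continuum model of acetonitrile one finds a barrier of 38.0 kcal/mol for the 1,3-dioxolan-2-yl member and of 30.8 kcal/mol for the (trimethylsilyl)methyl member; the gap is 7.2 kcal/mol, and the lower barrier is the (trimethylsilyl)methyl member's.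

The 1,3-dioxolan-2-yl member's barrier moves by -0.1 kcal/mol from the gas phase to the conductor-like model of acetonitrile, the (trimethylsilyl)methyl member's by -0.1 kcal/mol; the gap, the (trimethylsilyl)methyl member's barrier less the 1,3-dioxolan-2-yl member's, stays at -7.2 kcal/mol: unchanged to the tenth.

Taking the counted pairs of the class together, 399 pairs of 336 reactions, a barrier's move has a median size of 0.4 kcal/mol, a gap's move one of 0.4 kcal/mol, and eight of ten gaps move by no more than 0.9 kcal/mol; of the 266 pairs whose gap is called in the gas phase, the order in the conductor-like model of acetonitrile is the same in 248, the reverse in none and too close to call in 18; the count takes in this pair too.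

As for a further pair of this class, the gap in the gas phase carries over to the conductor-like model of acetonitrile as it is, within 0.9 kcal/mol in eight cases of ten; a barrier's own median move, 0.4 kcal/mol, does not exceed a gap's 0.4 kcal/mol; these numbers are on the change of medium alone, not on how true the continuum model is.

Worked on this pair: a move of 0.0 kcal/mol, within the allowance of 0.9 kcal/mol; and the order stands: the lower barrier is the (trimethylsilyl)methyl member's in the gas phase and in the conductor-like model of acetonitrile.

How often such an estimate holds was counted on some computed cases of the class; for further cases it may hold less often.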